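What has to happen to `C#C[C:4](C)([O:7][CH2:9][C:5]#C)[CH3:3]` for it to fall apart into three molecules? Read off the labels: C5-H3 forms, while C3-H3 breaks, C4-O7 breaks and C9-C5 breaks. That is one new bond against three broken ones. In the drawn products C4-C3 rises to a double bond and C9-O7 rises to a double bond. The fragments are the enyne `C#C[C:4](=[CH2:3])C`, then `[CH2:9]=[O:7]` and `C#[CH:5]`. H3 leaves a methyl carbon, C3, and ends on C5, the alkyne carbon that was joined to the methylene C9.

How are the reacting atoms arranged when all this happens in the same step? At the saddle point they form a ring of six atoms: C3, H3, C5, C9, O7 and C4.

Before any height is quoted, a sceptic asks what kind of number it is and where it is counted from. Here energies are given in electronic energy at B3LYP-D3(BJ)/def2-SVP in the gas phase, unless something else is named, and a barrier is counted from the minimum at the reactant end of the path. The saddle point and the minima on both sides were optimised at that level, and every other level is a single point on those structures.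

How high is the climb at the geometry's own level? The optimised structures give a barrier of 74.4 kcal/mol in electronic energy above the minimum at the reactant end of the path at B3LYP-D3(BJ)/def2-SVP in the gas phase. What does the step cost or return between its end points? The answer is a reaction energy in electronic energy between the minima at the two ends of the path at B3LYP-D3(BJ)/def2-SVP in the gas phase that comes to 29.3 kcal/mol.

What comes out when the same structures are evaluated with the dispersion term left off? This single point yields a barrier of 74.9 kcal/mol in electronic energy above the minimum at the reactant end of the path at B3LYP/def2-SVP//B3LYP-D3(BJ)/def2-SVP in the gas phase. As for the shift, set against B3LYP-D3(BJ)/def2-SVP, B3LYP/def2-SVP//B3LYP-D3(BJ)/def2-SVP moves the barrier, counted from the minimum at the reactant end of the path, by 0.5 kcal/mol, which counts as about the same, both in electronic energy in the gas phase. Between the end points it has a reaction energy in electronic energy between the minima at the two ends of the path at B3LYP/def2-SVP//B3LYP-D3(BJ)/def2-SVP in the gas phase that comes to 27.2 kcal/mol.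

And what of the remaining level, different in name on both counts? It returns a barrier of 85.3 kcal/mol in electronic energy above the minimum at the reactant end of the path at ωB97M-V/def2-TZVP//B3LYP-D3(BJ)/def2-SVP in the gas phase. Its end points are separated by a reaction energy in electronic energy between the minima at the two ends of the path at ωB97M-V/def2-TZVP//B3LYP-D3(BJ)/def2-SVP in the gas phase that comes to 31.4 kcal/mol. How does its barrier stand against the starting value? In the comparison, set against B3LYP-D3(BJ)/def2-SVP, ωB97M-V/def2-TZVP//B3LYP-D3(BJ)/def2-SVP raises the barrier, counted from the minimum at the reactant end of the path, by 10.9 kcal/mol, both in electronic energy in the gas phase.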